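`C[N+:3](=[CH2:1])[N-:2]C(=O)C(F)(F)F.C[C:9](C)=[CH2:7]`

Two bonds have to be made, C1-C7 and N2-C9. C1-N3 drops to a single bond, and C7-C9 drops to a single bond. The step as drawn is `C[N+:3](=[CH2:1])[N-:2]C(=O)C(F)(F)F.C[C:9](C)=[CH2:7]>>C[N:3]1[CH2:1][CH2:7][C:9](C)(C)[N:2]1C(=O)C(F)(F)F`. As drawn, from left to right, this step is a 1,3-dipolar cycloaddition of an azomethine imine to an alkene.

Start with the left-hand partner, `[CH2:1]=[N+:3](C)[N-:2]C(=O)C(F)(F)F`. N3 carries a methyl group and the formal positive charge, and it is double-bonded to the methylene carbon C1. Its other neighbour, N2, carries the formal negative charge and the trifluoroacetyl group. The other partner, `[CH2:7]=[C:9](C)C`, has the methylene carbon C7 double-bonded to C9, and C9 bears two methyl groups.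

The drawn product is `C[N:3]1[CH2:1][CH2:7][C:9](C)(C)[N:2]1C(=O)C(F)(F)F`. It holds a five-membered ring. Going round that ring from N3, the atoms are C1, C7, C9 and N2, and N2 is joined back to N3. The trifluoroacetyl group stays on N2, the methyl group stays on N3, and C9 keeps its two methyl groups.

Now the path itself. Here the level is B3LYP-D3(BJ)/def2-SVP in the gas phase, energies are told in electronic energy and a barrier is measured from the complex of the two partners, save where something else is named. The bond orders are of Wiberg's kind, in the IAO basis and the charges are IAO charges. The atoms to look at are C1 and C7, then N2 and C9. 3% of the way along the stretch of the path in which the bonds change, the electronic energy at B3LYP-D3(BJ)/def2-SVP in the gas phase lies 4.9 kcal/mol above the complex of the two partners; C1-C7 measures 2.54 Å (bond order 0.10), N2-C9 measures 3.02 Å (0.03).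

Where does the transition state lie? The transition state is reached at 30% of the stretch of the path in which the bonds change. At that saddle point the calculation finds a barrier of 11.2 kcal/mol at B3LYP-D3(BJ)/def2-SVP in the gas phase, in electronic energy, above the complex of the two partners. Beside it stands a barrier of 15.7 kcal/mol at ωB97M-V/def2-TZVP//B3LYP-D3(BJ)/def2-SVP in the gas phase, in electronic energy, above the complex of the two partners.

How far have the two forming bonds come in bond order at the transition state? The two forming bonds have made 32% of their change in bond order at the transition state, on average: by that measure (under 40% early, over 60% late) it is early; where it lies on the way, in per cent of the stretch, is another measure.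

Which of the two, C1-C7 or N2-C9, has come further there? C1-C7 is further along than N2-C9 at the transition state.

Do C1-C7 and N2-C9 change together, or one after the other? Along the path C1-C7 changes before N2-C9. The path has a single stage.

At what place in the stretch is each of these two bonds half changed? C1-C7 is half changed at 30% of the stretch of the path in which the bonds change, and N2-C9 is half changed at 71% of that stretch.

Now look again at C1 and C7, then at N2 and C9. 100% of the way along the stretch of the path in which the bonds change, the electronic energy at B3LYP-D3(BJ)/def2-SVP in the gas phase lies 15.4 kcal/mol below the complex of the two partners; C1-C7 measures 1.54 Å (bond order 0.99), N2-C9 measures 1.64 Å (0.83). At 100% of that stretch the path is not yet at its end: the energy there lies 12.6 kcal/mol above the minimum at the product end of the path. The calculation gives the step a reaction energy of -28.0 kcal/mol at B3LYP-D3(BJ)/def2-SVP in the gas phase, in electronic energy, between the minima at the two ends of the path.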